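The forecaster thought at once of the diazo carbon as the nucleophilic end of the pair. It reasoned that the ethyl and methyl groups on that carbon would make it electron rich. It also reasoned that the pyridine ring would make the alkyne electron poor, and that the alkyne would accept.

The step as drawn is `CC[C:9](C)=[N+:5]=[N-:1].c1cc([C:2]#[CH:7])ccn1>>CC[C@@:9]1(C)[N:5]=[N:1][CH:7]=[C:2]1c1ccncc1`. As drawn, from left to right, this step is a 1,3-dipolar cycloaddition of a diazo compound to an alkyne. Partner A is `CC[C:9](C)=[N+:5]=[N-:1]`, which bears N1, N5 and C9, and partner B is `[CH:7]#[C:2]c1ccncc1`, which bears C2 and C7. Two bonds form, C9-C2 and N1-C7, and C9-N5 drops to a single bond. The triple bond C2-C7 ends up a double bond. The product holds a ring of five atoms. In it, C9 keeps its ethyl and methyl groups, C2 keeps the pyridine ring and C7 keeps its hydrogen.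

How long should the two forming bonds be at the saddle point? The forecaster expected C9-C2 to be the longer one. It reasoned that the two substituted ends would meet there, and that the pyridine ring would spread any charge developing at C2. It expected N1-C7 to be shorter, since that bond would join the small terminal nitrogen to the terminal alkyne carbon.

Where on the path should that saddle point lie? The forecaster expected the step to release energy. It pictured both forming bonds as still long at the saddle point, and it concluded that the transition state would be central.

How high should the barrier be? The forecaster reasoned that a nucleophilic dipole meeting an activated alkyne should lower it. It argued that the meeting of the two substituted ends would push the other way. The forecaster concluded that the barrier would reflect both influences.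

Now the lengths. The optimised structure has C9-C2 measuring 2.37 Å at the transition state. The forecast of 2.40 Å for C9-C2 proved 0.03 Å too long, which counts as a hit. The same saddle point has N1-C7 measuring 2.16 Å. The forecast of 2.20 Å for N1-C7 proved 0.04 Å too long, which counts as a hit. The finished ring has C9-C2 measuring 1.52 Å at the product end of the path and N1-C7 measuring 1.42 Å.

How far have the bonds come at the saddle point? By bond order is meant the Wiberg bond order in the IAO basis, by charge the IAO charge, at B3LYP-D3(BJ)/def2-SVP. The new bonds stand at a bond order of 0.24 for C9-C2 at the transition state and a bond order of 0.32 for N1-C7. The old framework keeps a bond order of 1.31 for C9-N5, a bond order of 2.49 for C2-C7 and a bond order of 2.24 for N5-N1. C9-C2 has covered 24% of the way to its product bond order, and N1-C7 has covered 27% of the way to its product bond order. On average the two forming bonds stand at 26% of their change in bond order, with a synchronicity of 0.93 at the transition state. At the transition state, N1-C7 and C9-C2 are about equally far along. The path runs in one stage. The blind forecast that the transition state would be central does not hold: the saddle point is early.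

How do the two partners face each other electronically? The gap from the HOMO of partner A to the LUMO of partner B at B3LYP-D3(BJ)/def2-SVP, 3.7 eV, is smaller than the gap from the HOMO of partner B to the LUMO of partner A at B3LYP-D3(BJ)/def2-SVP, 6.1 eV. On the side of the charges, partner A has given up 0.16 e of charge at the transition state, and partner B has taken up 0.16 e of charge at the transition state.

What remains is the height of the climb. The level is ωB97M-V/def2-TZVP//B3LYP-D3(BJ)/def2-SVP in the gas phase, the energies are given in free energy (harmonic, 1 atm) and a barrier is counted from the complex of the two partners, unless something else is named. Over the full step the calculation gives a reaction energy that comes to -45.4 kcal/mol in free energy (harmonic, 1 atm) between the minima at the two ends of the path at ωB97M-V/def2-TZVP//B3LYP-D3(BJ)/def2-SVP in the gas phase. The saddle point itself can be taken apart into what the partners pay and what they get back: the 15.5 kcal/mol of electronic energy to distort partner A, the 9.9 kcal/mol of electronic energy to distort partner B and the electronic interaction energy of -18.6 kcal/mol between them add up to the barrier of 6.8 kcal/mol in electronic energy above the separated molecules at B3LYP-D3(BJ)/def2-SVP in the gas phase. The computed climb from the complex comes out as a barrier of 18.4 kcal/mol in free energy (harmonic, 1 atm) above the complex of the two partners at ωB97M-V/def2-TZVP//B3LYP-D3(BJ)/def2-SVP in the gas phase. The blind forecast of 21.0 kcal/mol for the barrier in free energy (harmonic, 1 atm) above the complex of the two partners at ωB97M-V/def2-TZVP//B3LYP-D3(BJ)/def2-SVP in the gas phase proved 2.6 kcal/mol too high.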